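`CN1[CH2:3][CH:4]=[CH:6][CH2:8]1>>Cn1[cH:3][cH:4][cH:6][cH:8]1.[H][H]`

`CN1[CH2:3][CH:4]=[C:6](C2OCCO2)[CH2:8]1>>Cn1[cH:3][cH:4][c:6](C2OCCO2)[cH:8]1.[H][H]`

Taken from left to right as drawn, the one reaction is a loss of dihydrogen from a five-membered ring (a 1,4-elimination across the ring) and so is the other.

Same in both the hydrogen member and the 1,3-dioxolan-2-yl member: the left-hand side is one molecule, a five-membered ring of the nitrogen, C3, C4, C6 and C8, with a methyl group on the nitrogen and a double bond C4-C6. The right-hand side is two molecules, dihydrogen and the ring compound. C3 and C8 carry two hydrogens each on the left-hand side, one each on the right-hand side. New on the right: H3-H8 forms, a bond between the two hydrogens. Gone: H3-C3 breaks and C8-H8 breaks. Drawing the product ring with alternating bonds, C3-C4 rises to a double bond, C6-C8 rises to a double bond, and C4-C6 drops to a single bond.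

The one change between the members is the group on C6: a hydrogen atom in the hydrogen member, and in the 1,3-dioxolan-2-yl member a dioxolane ring attached through the carbon between its two oxygens. On each side that group sits on C6, an atom of C4-C6 and C6-C8. C6 is bonded to C8, one of the two carbons stripped of a hydrogen; C4 stands between C6 and C3, the other one.

Neither the kind of energy nor the medium changes: each number is an electronic reaction energy in the gas phase; a reaction energy is, for both members, the difference between the separate, relaxed molecules of the two sides, left-hand side subtracted from right-hand side; reactants and products keep the structures optimised at B3LYP-D3(BJ)/def2-SVP, at whichever level their energy is computed; a difference of 1.0 kcal/mol or less is too close to call; above that, the lower reaction energy is the more negative or less positive one.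

For the reaction energy at B3LYP-D3(BJ)/def2-SVP the calculation returns 3.6 kcal/mol for the hydrogen member and 4.7 kcal/mol for the 1,3-dioxolan-2-yl member, so that the hydrogen member lies 1.1 kcal/mol lower.

The hydrogen member has a reaction energy of 2.4 kcal/mol at B3LYP-D3(BJ)/def2-TZVP, the 1,3-dioxolan-2-yl member one of 3.5 kcal/mol; the hydrogen member's reaction energy is the lower of the two, by 1.1 kcal/mol.

Run the 1,3-dioxolan-2-yl member's reaction forwards and the hydrogen member's backwards, on paper: the energy of that exchange is the 1,3-dioxolan-2-yl member's reaction energy less the hydrogen member's.

On going from B3LYP-D3(BJ)/def2-SVP to B3LYP-D3(BJ)/def2-TZVP the reaction energy of the hydrogen member shifts by -1.2 kcal/mol, the one of the 1,3-dioxolan-2-yl member by -1.2 kcal/mol; the difference is +1.1 kcal/mol both times: unchanged to the tenth.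

For 213 pairs from 178 reactions of the class, by size, reaction energies shift by 1.0 kcal/mol in the median and differences change by 0.1 kcal/mol; eight in ten differences change by no more than 0.2 kcal/mol; for the 88 pairs that can be ranked at B3LYP-D3(BJ)/def2-SVP, the ranking at B3LYP-D3(BJ)/def2-TZVP is the same in 85, reversed in none and too close to call in 3; this pair was itself counted.

In the case of one more pair from this class, take the difference at B3LYP-D3(BJ)/def2-TZVP to be its value at B3LYP-D3(BJ)/def2-SVP: within 0.2 kcal/mol of that value eight times out of ten; in 85 of the 88 ranked pairs the lower member stays the same; one reaction energy alone shifts by 1.0 kcal/mol in the median, at least double the 0.1 kcal/mol of a difference; what is measured is the change of level, not the error of either level.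

The rule holds exactly here: the difference is the same to the tenth at both settings; the ranking is the same both times: the hydrogen member lies lower at B3LYP-D3(BJ)/def2-SVP and at B3LYP-D3(BJ)/def2-TZVP.

How often such an estimate holds was counted on some computed cases of the class; for further cases it may hold less often.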